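Start with the bonds: in `C1CC1[C:1]#[CH:6].C[B:9](Cl)[Cl:2]>>C[B:9](Cl)/[CH:6]=[C:1](/C1CC1)[Cl:2]`, C6-B9 and C1-Cl2 have to form and B9-Cl2 has to break. B9 carries a methyl group and another chlorine, and it keeps both. C6 is the end carbon of the alkyne and keeps its hydrogen, while C1 bears the three-membered ring. C6-C1 is drawn triple on the left and double on the right. As drawn, from left to right, this step is a haloboration of an alkyne, boron and the halogen adding to one side over four centres.

What has to be known before a barrier means anything? The level, to begin with, and the structures beneath it. The saddle point and the minima on both sides were optimised at B3LYP-D3(BJ)/def2-SVP, and every other level here is a single point on those structures. The setting, unless another is named: electronic energy, B3LYP-D3(BJ)/def2-SVP, the gas phase, with a barrier measured from the separated molecules. How high is the saddle point at the geometry's own level? What do the other levels give, and how far does each stand from the geometry's own?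

The calculation starts the account with a barrier that comes to 6.2 kcal/mol above the separated molecules, in electronic energy at B3LYP-D3(BJ)/def2-SVP in the gas phase. Does that number belong to the step or to its level? A second level brings a barrier that comes to 12.8 kcal/mol above the separated molecules, in electronic energy at M06-2X/def2-TZVP//B3LYP-D3(BJ)/def2-SVP in the gas phase. A third brings a barrier that comes to 9.8 kcal/mol above the separated molecules, in electronic energy at ωB97M-V/def2-TZVP//B3LYP-D3(BJ)/def2-SVP in the gas phase. Two levels remain, sharing a functional and differing in basis set. One of them gives a barrier that comes to 9.9 kcal/mol above the separated molecules, in electronic energy at ωB97X-D/6-311+G(d,p)//B3LYP-D3(BJ)/def2-SVP in the gas phase. The other gives a barrier that comes to 8.9 kcal/mol above the separated molecules, in electronic energy at ωB97X-D/def2-SVP//B3LYP-D3(BJ)/def2-SVP in the gas phase.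

And the two ends of the step: what separates them at each level? The geometry's own level has a reaction energy of -22.8 kcal/mol between the separate, relaxed molecules of the two sides, in electronic energy at B3LYP-D3(BJ)/def2-SVP in the gas phase. Next stands a reaction energy of -17.9 kcal/mol between the separate, relaxed molecules of the two sides, in electronic energy at M06-2X/def2-TZVP//B3LYP-D3(BJ)/def2-SVP in the gas phase. The third level has a reaction energy of -18.7 kcal/mol between the separate, relaxed molecules of the two sides, in electronic energy at ωB97M-V/def2-TZVP//B3LYP-D3(BJ)/def2-SVP in the gas phase. The pair that share a functional have a reaction energy of -18.8 kcal/mol between the separate, relaxed molecules of the two sides, in electronic energy at ωB97X-D/6-311+G(d,p)//B3LYP-D3(BJ)/def2-SVP in the gas phase, and a reaction energy of -21.9 kcal/mol between the separate, relaxed molecules of the two sides, in electronic energy at ωB97X-D/def2-SVP//B3LYP-D3(BJ)/def2-SVP in the gas phase.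

Now the size of each step away from the starting barrier, taken in the same order. From B3LYP-D3(BJ)/def2-SVP to M06-2X/def2-TZVP//B3LYP-D3(BJ)/def2-SVP the barrier, counted from the separated molecules, rises by 6.6 kcal/mol; both barriers are in electronic energy in the gas phase. For the third level, from B3LYP-D3(BJ)/def2-SVP to ωB97M-V/def2-TZVP//B3LYP-D3(BJ)/def2-SVP the barrier, counted from the separated molecules, rises by 3.6 kcal/mol; both barriers are in electronic energy in the gas phase. Then comes the pair that share a functional. For the one, from B3LYP-D3(BJ)/def2-SVP to ωB97X-D/6-311+G(d,p)//B3LYP-D3(BJ)/def2-SVP the barrier, counted from the separated molecules, rises by 3.7 kcal/mol; both barriers are in electronic energy in the gas phase. For the other, from B3LYP-D3(BJ)/def2-SVP to ωB97X-D/def2-SVP//B3LYP-D3(BJ)/def2-SVP the barrier, counted from the separated molecules, rises by 2.7 kcal/mol; both barriers are in electronic energy in the gas phase.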